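`COC(=O)C[N-:8]/[N+:7](C)=[N:1]/C.C[CH:9]=[CH2:2]`

On the azimine, every nitrogen of the chain but one carries a methyl group directly: N1 and N7 each bear one, while N8 bears a methylene group that links it to the carbonyl carbon of a methyl ester. On propene, C9 carries a methyl group and one hydrogen, and C2 is the unsubstituted methylene end. The reaction as drawn is `COC(=O)C[N-:8]/[N+:7](C)=[N:1]/C.C[CH:9]=[CH2:2]>>COC(=O)C[N:8]1[N:7](C)[N:1](C)[CH2:2][C@@H:9]1C`. As drawn, from left to right, this step is a 1,3-dipolar cycloaddition of an azimine to an alkene.

The three nitrogens stand in an unbranched chain. N1 is doubly bonded to N7, and N7 is singly bonded to N8. The formal charges sit on neighbouring atoms of that chain: the positive charge on the central N7, the negative charge on the terminal N8. N1, the other terminus, has no formal charge. One methylene carbon separates N8 from the ester group, so the carbonyl carbon is no reacting atom. The two alkene carbons carry different substituents, and the labels show which end meets which: N1 pairs with C2, and N8 pairs with C9. Two bonds form, N1-C2 and N8-C9. The C2-C9 double bond drops to a single bond, and the N1-N7 double bond drops to a single bond. N7-N8 is drawn as a single bond on both sides. The product has no formal charges and contains a saturated five-membered ring of N1, C2, C9, N8 and N7. Each ring nitrogen bears one carbon substituent outside the ring, C2 is a ring methylene, and C9 is a stereocentre, drawn in one configuration, with its methyl group and one hydrogen.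

On geometries from B3LYP-D3(BJ)/def2-SVP throughout: electronic energies in the gas phase, with barriers from the separated molecules. This step's numbers are for its endo transition state. 27.2 kcal/mol at M06-2X/def2-TZVP, 27.8 kcal/mol at ωB97M-V/def2-TZVP: this step's barrier moves by +0.6 kcal/mol between the two. The 162 steps of its class computed alike show -0.6 kcal/mol in the median for that change, eight of ten between -1.4 kcal/mol and +0.2 kcal/mol: this step lies over the upper end of that span. For a next step of this class computed alike: add the class's median to the barrier at M06-2X/def2-TZVP and allow for 0.8 kcal/mol: in eight of ten or more of these steps the sum lay that near the barrier at ωB97M-V/def2-TZVP. On this step itself 27.2 kcal/mol with the median added gives 26.6 kcal/mol, 1.2 kcal/mol from the 27.8 kcal/mol at ωB97M-V/def2-TZVP: outside that allowance; with nothing added the two barriers lie 0.6 kcal/mol apart; this step is one of the 162 steps counted.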